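`[Pd+:3]<-1([CH2:6][CH2:1]c2ccccc2[C@H](n2cncc2)c2ccccc2Cl)<-[P:4](C)(c2ccccc2[P:2]1(C)C)C`

Next to Pd3 sit P2, P4 and the methylene carbon C6, and C6 leads on to C1, which bears an aryl ring with a substituted benzylic carbon at its ortho position: `[Pd+:3]<-1([CH2:6][CH2:1]c2ccccc2[C@H](n2cncc2)c2ccccc2Cl)<-[P:4](C)(c2ccccc2[P:2]1(C)C)C>>[PdH+:3]<-1<-2(<-[CH2:6]=[CH:1]2c2c(cccc2)[C@H](n2cncc2)c2ccccc2Cl)<-[P:2](C)(c2c([P:4]1(C)C)cccc2)C`. In kind, the step is a beta-hydride elimination at cationic palladium. At the start Pd3 carries bis(dimethylphosphino)benzene. It is not drawn, but at the start H1 and C1 are already held by Pd3, an agostic contact. By the drawing, Pd3-H1 forms, and C1-H1 breaks; C1 joins Pd3 as part of the bound alkene. The system is a singly charged cation, taken without a counterion. Both geometries and energies were computed with OrbMol v2, a neural network potential. On Pd3, C6 lies opposite P2 at the start and the former H1 opposite P4 at the end; rearranged forms were left out.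

A blind forecast came first, and it saw the kind of step, the drawing and a short note on the start, and no number. The forecaster judged the start to lie already far along the path, with the electron-poor cation holding H1 so firmly side-on that only a short shift of H1 toward the metal remained, while C1 and C6 closed into an alkene. No ligand had to leave and no site had to open, and the rigid chelate held its narrow bite, so it looked for a very shallow climb. It reasoned that donation from the chelate enriched the metal and favoured transfer to a true hydride, yet the product set H1 opposite a phosphorus atom, strong donors pitted against each other, which left the hydride-alkene form a little above the agostic form. The aryl group on C1 weakened the benzylic bond and offered some conjugation, offsetting part of that penalty, though its bulky ortho substituent twisted the ring and crowded the alkene's hold on the metal. It settled on a mildly uphill step with a late saddle point lying by the product, where Pd3-H1 was almost a finished hydride bond and C1-H1 was well broken.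

OrbMol v2 imitates ωB97M-V/def2-TZVPD; a small network trained at this level on like steps corrected its electronic energies. The electronic energies contain no zero-point energy, while a hydrogen moves in this step. Barriers start from the first minimum, as gas-phase electronic energy. The calculation places a saddle point 5.0 kcal/mol above the start. The barrier is that of one starting conformer. The step ends 3.9 kcal/mol below its start. The energies can now be set against the forecast. The guess of 5.0 kcal/mol for the barrier met the computed value, and the guess of 3.0 kcal/mol for end minus start ended up 6.9 kcal/mol too high.

The geometries follow the moving hydrogen first. C1-H1 runs from 1.19 Å in the first minimum to 1.69 Å at the saddle. Pd3-H1 goes from 1.59 Å in the transition state to 1.57 Å in the second minimum. Pd3-C1 is 2.34 Å in the first minimum and 2.29 Å in the transition state. The carbon chain then takes up the new alkene. Pd3-C6 is 2.03 Å in the first minimum, 2.15 Å in the transition state and 2.33 Å in the second minimum, and C6-C1 is 1.50 Å in the first minimum, 1.41 Å at the transition state and 1.36 Å in the second minimum. The chelate takes its share of the change as well. In the first minimum Pd3-P4 is 2.23 Å, at the transition state 2.30 Å, in the second minimum 2.37 Å, and in the first minimum Pd3-P2 is 2.34 Å, at the saddle point 2.28 Å, in the second minimum 2.24 Å. The angle P2-Pd3-H1 moves from 92° at the saddle point to 80° in the second minimum. The verdicts on the hydrogen come last. On Pd3-H1 at the saddle the forecaster gave 1.60 Å, which is 0.01 Å too long. On C1-H1 in the transition state the forecaster named 1.55 Å, which is 0.14 Å too short.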